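`CC[C:8]1=[CH:9][O:2][C:5]1(C)C>>CC[C:8]([CH:9]=[O:2])=[C:5](C)C`

`CCC(=O)[C:8]1=[CH:9][O:2][C:5]1(C)C>>CCC(=O)[C:8]([CH:9]=[O:2])=[C:5](C)C`

As drawn, from left to right, either reaction is a four-electron ring opening of a 2H-oxete.

Both reactions share one core. Each reactant is a four-membered ring of one oxygen and three carbons. Around that ring the atoms run C8, C9, O2, C5 and back to C8, with a double bond between C8 and C9, a single hydrogen on C9 and two methyl groups on C5. In the ethyl member and the propanoyl member alike, O2-C5 breaks and the ring opens; no bond forms between atoms that were apart. O2-C9 rises to a double bond, C8-C5 rises to a double bond, and C9-C8 drops to a single bond. The one group that is changed sits directly on C8: an ethyl group, joined through its methylene carbon, in the ethyl member, and a propanoyl group, joined through its carbonyl carbon, in the propanoyl member. C8 is an end of C8-C5 and of C9-C8, and it neighbours C5, one end of the bond that breaks. The products are open chains. C9 and O2 end as an aldehyde group on C8, and C5 carries its two methyl groups on the new carbon-carbon double bond. The product of the propanoyl member holds a ketone carbonyl on C8 beside that aldehyde group; the product of the ethyl member holds the ethyl group there.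

Either member's barrier starts from the reactant at its lowest located minimum; two barriers that lie 1.0 kcal/mol or less apart count as too close to call; the barriers are told in electronic energy, in the gas phase; one set of geometries, from B3LYP-D3(BJ)/def2-SVP, serves both levels.

At B3LYP-D3(BJ)/def2-SVP the barrier is 26.1 kcal/mol for the ethyl member and 19.7 kcal/mol for the propanoyl member; the propanoyl member's is the lower by 6.4 kcal/mol.

At ωB97M-V/def2-TZVP the calculation gives 29.6 kcal/mol for the ethyl member and 23.5 kcal/mol for the propanoyl member; the gap is 6.1 kcal/mol, and the lower barrier is the propanoyl member's.

Going from B3LYP-D3(BJ)/def2-SVP to ωB97M-V/def2-TZVP, the barrier of the ethyl member moves by +3.5 kcal/mol, that of the propanoyl member by +3.8 kcal/mol: the gap (the propanoyl member's barrier less the ethyl member's) goes from -6.4 kcal/mol to -6.1 kcal/mol and so moves by 0.3 kcal/mol.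

Over 368 counted pairs, made of 264 reactions of this class, the same change of level moves a barrier by 3.5 kcal/mol in the median and a pair's gap by 0.3 kcal/mol, sizes without sign; eight of ten gaps move by 1.5 kcal/mol or less; counted over the 296 pairs whose gap is called at B3LYP-D3(BJ)/def2-SVP: the same order at ωB97M-V/def2-TZVP in 279, the other order in none, too close to call in 17; this pair is among those counted.

For a further pair of this class, the gap at B3LYP-D3(BJ)/def2-SVP carries over to ωB97M-V/def2-TZVP as it is, within 1.5 kcal/mol in eight cases of ten; against a gap's 0.3 kcal/mol, a barrier's own median move is 3.5 kcal/mol: twice as much or more; these numbers are on the change of level alone, not on how true either level is.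

Worked on this pair: a move of 0.3 kcal/mol, within the 1.5 kcal/mol that eight of ten keep; the order of the two holds, with the propanoyl member the lower at B3LYP-D3(BJ)/def2-SVP as at ωB97M-V/def2-TZVP.

How often such an estimate holds was counted on some computed cases of the class; for further cases it may hold less often.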